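`C/[CH:8]=[CH:6]/Br.Clc1ccc([C:3](=[O:9])[O:1][OH:7])cc1`

The discussion begins with what the drawing demands: C8-O7, C6-O7 and H7-O9 have to be made, and O7-H7 and O7-O1 have to be broken, in the step `C/[CH:8]=[CH:6]/Br.Clc1ccc([C:3](=[O:9])[O:1][OH:7])cc1>>C[C@@H:8]1[C@@H:6](Br)[O:7]1.Clc1ccc([C:3]([OH:9])=[O:1])cc1`. The step drawn here, read from left to right, is an epoxidation of an alkene by a peracid (the Prilezhaev reaction).

The structures settle which atoms are involved. In the alkene `C/[CH:8]=[CH:6]/Br`, C8 carries the methyl group, C6 carries the bromine, and C8-C6 drops to a single bond. In the peracid `[O:9]=[C:3]([O:1][OH:7])c1ccc(Cl)cc1`, O7 is the terminal oxygen of the peroxy chain: it holds H7 and is tied to O1, and O1 is tied to C3, the carbon that also holds O9 and the chlorinated benzene ring.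

The product `C[C@H:8]1[O:7][C@@H:6]1Br` holds a three-membered ring. In that ring O7 bridges C8 and C6. In the carboxylic acid `[O:1]=[C:3]([OH:9])c1ccc(Cl)cc1`, the former H7 is bonded to O9, O1-C3 rises to a double bond and C3-O9 drops to a single bond. So the oxygen atom that enters the ring is O7, and the hydrogen that moves is H7.

What the drawing leaves open is how these changes are distributed along the path. Two conventions are needed to follow them. The bond orders are of Wiberg's kind, in the IAO basis. Unless something else is named, an energy here is an electronic energy at B3LYP-D3(BJ)/def2-SVP in the gas phase and a barrier is counted from the complex of the two partners.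

The bonds to look at are those around O7 and H7, and in the computed path, 25% into the stretch of the path in which the bonds change, the electronic energy at B3LYP-D3(BJ)/def2-SVP in the gas phase stands at 18.3 kcal/mol above the complex of the two partners; C8-O7 is 2.09 Å long (bond order 0.21), C6-O7 is 2.32 Å long (0.16), H7-O9 is 1.64 Å long (0.14), O7-H7 is 1.00 Å long (0.72), O7-O1 is 1.71 Å long (0.68).

Where does the transition state lie? The transition state comes at 38% of the stretch of the path in which the bonds change. The calculation finds for that saddle point a 20.1 kcal/mol barrier at B3LYP-D3(BJ)/def2-SVP in the gas phase, in electronic energy, above the complex of the two partners. Beside it stands a 29.3 kcal/mol barrier at ωB97M-V/def2-TZVP//B3LYP-D3(BJ)/def2-SVP in the gas phase, in electronic energy, above the complex of the two partners.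

How far have the bonds come there? Early or late is judged here by the bond orders: on average the several forming and breaking bonds have come 28% of their way at the transition state (early under 40%, late over 60%), which makes it early; the place on the way, in per cent of the stretch, is a second measure. Among the bonds at O7, at the transition state, O7-O1 is further along than C6-O7, and O7-O1 is further along than O7-H7 at the transition state.

Do the bonds change together or one after the other? Along the path C6-O7 lags behind O7-O1, and along the path C6-O7 lags behind C8-O7. H7 has its own place in this account: along the path H7-O9 and O7-H7 change together, and along the path H7-O9 lags behind O7-O1. The path has a single stage.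

Attention then turns to O7-O1 and O7-H7, and 76% into the stretch of the path in which the bonds change, the electronic energy at B3LYP-D3(BJ)/def2-SVP in the gas phase stands at 2.3 kcal/mol above the complex of the two partners; C8-O7 is 1.54 Å long (bond order 0.81), C6-O7 is 1.88 Å long (0.59), H7-O9 is 1.42 Å long (0.33), O7-H7 is 1.15 Å long (0.52), O7-O1 is 2.19 Å long (0.10). The path goes on beyond the point at 76% of that stretch: the energy there is still 58.0 kcal/mol above the minimum at the product end of the path. The calculation gives a reaction energy of -55.7 kcal/mol at B3LYP-D3(BJ)/def2-SVP in the gas phase, in electronic energy, between the minima at the two ends of the path.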